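What has to happen for this reaction to go, and how high is its barrier: `CO[B:9](OC)[CH2:4]/[CH:8]=[CH:3]/Cl.FC(F)C[CH:2]=[O:6]>>CO[B:9](OC)[O:6][C@@H:2](CC(F)F)[C@H:3](Cl)[CH:8]=[CH2:4]`?

Two bonds have to be made and one has to be broken: C3-C2 forms, B9-O6 forms and C4-B9 breaks. Let us read the structures and see where those atoms sit. In the boron compound `CO[B:9]([CH2:4]/[CH:8]=[CH:3]/Cl)OC`, B9 carries two methoxy groups and the methylene carbon C4. C4 is joined to C8, and C8 is joined by a double bond to C3, which bears the chlorine. In the aldehyde `[O:6]=[CH:2]CC(F)F`, C2 is double-bonded to O6, and its other carbon neighbour is a methylene group carrying a difluoromethyl group.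

Three further bonds have to change along with those. C3-C8 drops to a single bond. C8-C4 rises to a double bond. O6-C2 drops to a single bond. So the carbon-carbon double bond lies between C3 and C8 in the boron compound and between C8 and C4 in the product, and boron has gone from carbon to oxygen.

Now walk round the reacting atoms: B9, C4, C8, C3, C2, O6 and back to B9. At the transition state these atoms form a ring of six, and the calculation finds that ring to be a boat.

The product is `[CH2:4]=[CH:8][C@@H:3](Cl)[C@H:2](CC(F)F)[O:6][B:9](OC)OC`. There B9 bears three oxygen atoms, the two methoxy oxygens and O6. C2 and C3 are neighbours and are both stereocentres as drawn, and C3 carries the chlorine and the vinyl group made up of C8 and C4.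

How high, then, is the pass between these structures?

Each number in a solvent rests on single points at the gas-phase geometries, in electronic energy at B3LYP-D3(BJ)/def2-SVP, and is set against the gas phase; the barrier is counted from the complex of the two partners; up to 0.5 kcal/mol counts as about the same. The calculation gives a barrier of 18.6 kcal/mol in the gas phase. Acetonitrile lowers the barrier by 0.2 kcal/mol in the conductor-like model and lowers it by 0.4 kcal/mol in SMD: both count as about the same as in the gas phase. Toluene lowers the barrier by 0.1 kcal/mol in the conductor-like model and lowers it by 0.4 kcal/mol in SMD: both count as about the same as in the gas phase. Between the two solvents in the conductor-like model the barrier differs by 0.1 kcal/mol, which counts as about the same. Charges are IAO charges. The labelled atoms are B9, C4, C8 and C3 of the boron compound and C2 and O6 of the aldehyde as drawn, and at them C3-C2 forms, B9-O6 forms, C4-B9 breaks, C3-C8 drops to a single bond, O6-C2 drops to a single bond and C8-C4 rises to a double bond. At the transition state the labelled atoms bear 0.22 e less charge, signs aside, than at the reactant end of the path. Take 100 steps computed alike whose labelled atoms bear over 0.10 e less charge, signs aside, at the transition state: acetonitrile in the conductor-like model lowers the barrier in 30 of them, leaves it about the same in 35 and raises it in 35; this step is among the 35 with about the same barrier; in SMD acetonitrile leaves this step's barrier about the same.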